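In `C[C:5]1=[C:1](Cl)[O:3][C:2](=[O:9])[C:6]1=[O:8]>>C[C:5]([C:1](Cl)=[O:3])=[C:6]=[O:8].[C-:2]#[O+:9]`, a methyl group sits on C5 and a chlorine atom on C1, two ring carbons joined by a double bond. The step drawn here, read from left to right, is a loss of carbon monoxide from a furan-2,3-dione to an alpha-oxoketene. The reactant `C[C:5]1=[C:1](Cl)[O:3][C:2](=[O:9])[C:6]1=[O:8]` is a five-membered ring of four carbons and one oxygen, running C5, C1, O3, C2, C6 and back to C5. The ring oxygen O3 links C1 to C2. C2 carries the carbonyl oxygen O9 and C6 carries the carbonyl oxygen O8, so the two carbonyl carbons stand next to each other in the ring, joined by C2-C6. C1 has as its neighbours C5, O3 and the chlorine atom; C5 has C1, C6 and the methyl carbon. Two bonds break in this step, O3-C2 and C2-C6, and these are the two ring bonds that hold C2. No pair of atoms that is unbonded in the reactant becomes bonded. C2 departs with O9 as carbon monoxide, `[C-:2]#[O+:9]`: C2-O9 rises to a triple bond, drawn with a formal negative charge on C2 and a formal positive charge on O9. The ring opens to the chain `C[C:5](=[C:6]=[O:8])[C:1](=[O:3])Cl`, and neither product contains a ring. O3-C1 rises to a double bond, and C1 now bears the chlorine atom and a carbonyl oxygen as an acyl chloride. C5-C1 drops to a single bond. C6-C5 rises to a double bond, which gives the ketene unit of C5, C6 and O8, with the methyl group and the acyl chloride carbon on C5. Geometries from B3LYP-D3(BJ)/def2-SVP; on them electronic energies in the gas phase, barriers from the reactant at its lowest located minimum. Between B3LYP/def2-SVP and B3LYP-D3(BJ)/def2-SVP this step's barrier moves by -0.3 kcal/mol: from 22.0 kcal/mol to 21.7 kcal/mol. The 219 steps of its class computed alike show -0.5 kcal/mol in the median for that change, eight of ten between -1.0 kcal/mol and -0.2 kcal/mol: this step lies inside that span. The class's median move, -0.5 kcal/mol, is small: what counts on a next step of this class computed alike is the allowance: the barrier at B3LYP/def2-SVP with the median added came within 0.5 kcal/mol of the barrier at B3LYP-D3(BJ)/def2-SVP in eight of ten or more of these steps. Tried on this step: 21.5 kcal/mol expected, 21.7 kcal/mol found at B3LYP-D3(BJ)/def2-SVP: off by 0.2 kcal/mol, inside the allowance.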